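`Br[C:6]([CH:8]=[CH2:9])=[CH2:1].COC[CH:3]=[O:4]`

Before any barrier is quoted, what has to happen to the bonds? C9-C3 forms and C1-O4 forms, joining `[CH2:9]=[CH:8][C:6](=[CH2:1])Br` to `COC[CH:3]=[O:4]`. C9-C8 drops to a single bond, C6-C1 drops to a single bond, C3-O4 drops to a single bond, and C8-C6 rises to a double bond. The product `COC[C@H]1CC=C(Br)CO1` carries a ring of six atoms as drawn. At the transition state the reacting atoms form a ring of six atoms, and its shape is endo.

How high is the saddle point, and in which currency is that height quoted? A convention must be fixed: the level is ωB97M-V/def2-TZVP//B3LYP-D3(BJ)/def2-SVP in the gas phase and the energies are given in electronic energy, unless something else is named; a barrier is counted from the separated molecules. On these terms the calculation finds a 23.3 kcal/mol barrier in electronic energy above the separated molecules at ωB97M-V/def2-TZVP//B3LYP-D3(BJ)/def2-SVP in the gas phase.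

What does the vibrational ground state do to this figure? With it included comes a 25.4 kcal/mol barrier in electronic energy with zero-point energy above the separated molecules at ωB97M-V/def2-TZVP//B3LYP-D3(BJ)/def2-SVP in the gas phase. And the thermal terms? The same saddle point then shows a 24.5 kcal/mol barrier in enthalpy above the separated molecules at ωB97M-V/def2-TZVP//B3LYP-D3(BJ)/def2-SVP in the gas phase. What is the height in free energy? Here the computed value is a 38.4 kcal/mol barrier in free energy (harmonic, 1 atm) above the separated molecules at ωB97M-V/def2-TZVP//B3LYP-D3(BJ)/def2-SVP in the gas phase.

How are the softest vibrations handled? In the treatment after Grimme, each vibration's entropy is placed between that of a harmonic oscillator and that of a free rotor, closer to the rotor the softer the vibration is, while zero-point energy and enthalpy stay harmonic. Treated so, the step has a 39.2 kcal/mol barrier in free energy (low modes after Grimme, 1 atm) above the separated molecules at ωB97M-V/def2-TZVP//B3LYP-D3(BJ)/def2-SVP in the gas phase. Which standard state is meant? At the other one the result is a 37.3 kcal/mol barrier in free energy (low modes after Grimme, 1 M) above the separated molecules at ωB97M-V/def2-TZVP//B3LYP-D3(BJ)/def2-SVP in the gas phase.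

From where is the count taken? The two partners form a complex, which is a starting point of its own. From that zero the optimised structures yield a 27.1 kcal/mol barrier in electronic energy above the complex of the two partners at ωB97M-V/def2-TZVP//B3LYP-D3(BJ)/def2-SVP in the gas phase. In free energy the same zero carries a 32.3 kcal/mol barrier in free energy (harmonic, 1 atm) above the complex of the two partners at ωB97M-V/def2-TZVP//B3LYP-D3(BJ)/def2-SVP in the gas phase. How far apart do the two zeros lie at the level of the geometry? There, counted from the complex of the two partners the barrier in electronic energy at B3LYP-D3(BJ)/def2-SVP in the gas phase is 5.0 kcal/mol higher than counted from the separated molecules. The depth of the complex is no sharp number here: in a double-zeta basis close partners borrow each other's basis functions, and that lowers both the complex and the transition state by a few kcal/mol against the separated molecules.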